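Start with what is drawn. The diene `C1[CH:5]=[CH:7][CH:8]=[CH:9]1` is a ring of five carbons: C5, C7, C8 and C9 carry the two double bonds, and a methylene group joins C5 to C9. The other molecule, `O=[N+]([O-])[CH:2]=[CH2:1]`, has one carbon-carbon double bond, C1-C2. C1 is a plain methylene end, and C2 bears the nitro group.

Which bonds must change? The ends of the diene meet the two alkene carbons. C5-C1 forms and C9-C2 forms. C5-C7 drops to a single bond, C8-C9 drops to a single bond, C1-C2 drops to a single bond, and C7-C8 rises to a double bond. The reacting atoms make a ring of six atoms at the transition state.

Where is the fork? The bonds are the same on both paths. What differs is the configuration at C2, the carbon with the nitro group. The endo path gives `O=[N+]([O-])[C@@H]1C[C@@H]2C=C[C@H]1C2`, and the exo path gives `O=[N+]([O-])[C@H]1C[C@@H]2C=C[C@H]1C2`.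

What would one expect from the structures alone? The forecaster reasoned that the endo arrangement would bring the nitro group close to the diene carbons C7 and C8. It thought that the polarised nitro group, with its electron-deficient nitrogen, would be attracted to the diene there. The forecaster judged that the compact diene would give the exo approach no relief to set against this. The forecaster expected that the endo path would have the lower barrier, and it expected a margin somewhat larger than for a dienophile bearing a carbonyl group.

For the energies a convention is needed: barriers are counted from the separated molecules; unless something else is named they are given in electronic energy, in the gas phase, at ωB97M-V/def2-TZVP//B3LYP-D3(BJ)/def2-SVP. On the question of which path, the blind forecast that the endo path would have the lower barrier holds: the barrier in electronic energy above the separated molecules at ωB97M-V/def2-TZVP//B3LYP-D3(BJ)/def2-SVP in the gas phase on the endo path, 10.0 kcal/mol, is lower than that on the exo path, 11.7 kcal/mol. The blind forecast of 2.0 kcal/mol for the gap by which the endo path would lie below the other, both barriers taken in electronic energy above the separated molecules at ωB97M-V/def2-TZVP//B3LYP-D3(BJ)/def2-SVP in the gas phase, came out 0.3 kcal/mol too large, which counts as a hit.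

How do the two barriers stand to each other from the common zero? By the computed energies, the barrier in electronic energy above the separated molecules at ωB97M-V/def2-TZVP//B3LYP-D3(BJ)/def2-SVP in the gas phase of the endo path lies 1.7 kcal/mol below that of the exo path. As the verdict between the two, the endo path is favoured over the exo path, of the paths computed.

What do the two transition states look like? For this, the bond orders are of Wiberg's kind, in the IAO basis and the charges are IAO charges, at B3LYP-D3(BJ)/def2-SVP. On the endo path, C5-C1 is further along than C9-C2 at the endo transition state. On the exo path, C5-C1 is further along than C9-C2 at the exo transition state. As to the position along the way, the transition state is early in both paths. Set side by side, the two paths are about the same in the mean share of their change in bond order that the two forming bonds have made, the charge on C5, the charge on C9, the charge on C1, the charge on C2 and the synchronicity, all at the transition state.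

What of the two products? In the calculation, the reaction energy in electronic energy between the separate, relaxed molecules of the two sides at ωB97M-V/def2-TZVP//B3LYP-D3(BJ)/def2-SVP in the gas phase on the exo path, -34.3 kcal/mol, and that on the endo path, -33.9 kcal/mol, are about the same.

How do the barriers look at the level of the geometries themselves? There, the barrier in electronic energy above the separated molecules at B3LYP-D3(BJ)/def2-SVP in the gas phase on the exo path, 5.1 kcal/mol, and that on the endo path, 4.1 kcal/mol, are about the same.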